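`CO[CH2:1]/[CH:4]=[CH:6]\[CH:7]=[CH2:3]>>CO/[CH:1]=[CH:4]/[CH:6]=[CH:7]\[CH3:3]`

`C[CH2:1]/[CH:4]=[CH:6]\[CH:7]=[CH2:3]>>C/[CH:1]=[CH:4]/[CH:6]=[CH:7]\[CH3:3]`

Read from left to right, both reactions drawn here are of one class: each is a [1,5]-sigmatropic hydrogen shift.

The methoxy member and the methyl member share one five-carbon chain, running from C1 through C4, C6 and C7 to the methylene end C3. In each reactant, an open-chain conjugated diene, the double bonds are drawn at C4-C6 and C7-C3, and the saturated carbon C1 bears H1. In both members H1-C3 forms and H1-C1 breaks. In the same step C1-C4 rises to a double bond, C4-C6 drops to a single bond, C6-C7 rises to a double bond and C7-C3 drops to a single bond. The one group that differs stands on C1, the carbon that loses H1: a methoxy group, bonded through its oxygen, in the methoxy member, and a methyl group in the methyl member. Each product is again an open-chain conjugated diene, with C3 now a methyl end and the varied group on the double-bonded C1.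

The two barriers have the same kind of zero: the reactant at its lowest located minimum; the kind of energy and the level stay the same throughout: electronic energy, at B3LYP-D3(BJ)/def2-SVP; each structure is the one optimised in the gas phase, with the solvent model added by a single-point calculation; two barriers that lie 1.0 kcal/mol or less apart count as too close to call.

The barriers in the gas phase are 31.2 kcal/mol for the methoxy member and 34.5 kcal/mol for the methyl member; the methoxy member's is the lower by 3.3 kcal/mol.

In a conductor-like polarizable continuum model of toluene one finds a barrier of 31.3 kcal/mol for the methoxy member and of 34.6 kcal/mol for the methyl member; the gap is 3.3 kcal/mol, and the lower barrier is the methoxy member's.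

The change from the gas phase to the conductor-like model of toluene moves the methoxy member's barrier by +0.1 kcal/mol and the methyl member's by +0.1 kcal/mol: taken as the methyl member's barrier less the methoxy member's, the gap is +3.3 kcal/mol before the change and after, the same to the tenth.

Taking the counted pairs of the class together, 155 pairs of 114 reactions, a gap moves by 0.1 kcal/mol in the median where a barrier moves by 0.2 kcal/mol (sizes alone), and by 0.3 kcal/mol or less in eight pairs of ten; counted over the 61 pairs whose gap is called in the gas phase: the same order in the conductor-like model of toluene in 59, the other order in none, too close to call in 2; this pair is among those counted.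

With a further pair of the class in view, the estimate of the gap in the conductor-like model of toluene is the gap in the gas phase, to within 0.3 kcal/mol in eight cases of ten; a barrier by itself moves by 0.2 kcal/mol in the median, at least twice as far as a gap (0.1 kcal/mol); these numbers are on the change of medium alone, not on how true the continuum model is.

For this pair the gap's move is 0.0 kcal/mol: within the 0.3 kcal/mol that covers eight cases of ten; the pair's order holds: the methoxy member has the lower barrier in the gas phase and in the conductor-like model of toluene.

How often such an estimate holds was counted on some computed cases of the class; for further cases it may hold less often.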